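Look with me at the open chain `C/[CH:6]=[CH:3]/[CH2:2][CH2:8]/[CH:7]=[CH:5]/C(N)=O` and see what sits where. C6 carries a methyl group and is doubly bonded to C3. C5 carries the primary amide group and is doubly bonded to C7. Between the two double bonds lie the two methylene carbons, C2 and C8, joined by a single bond. What has to happen to reach `C[C@@H:6]([CH:3]=[CH2:2])[C@H:5](C(N)=O)[CH:7]=[CH2:8]`? The C6-C5 bond forms, and the C2-C8 bond breaks. C3-C2 and C8-C7 each rise to a double bond, while C6-C3 and C7-C5 each drop to a single bond. The product therefore has two vinyl groups, and the methyl and amide groups end up on neighbouring carbons, both of them stereocentres. At the saddle point the reacting atoms form a ring of six atoms, in the boat shape.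

Now, how high is the barrier? You will see that the question has to be sharpened before a number can answer it. Counted from where? With which method? In which surroundings? Let us fix a convention: energies are given in electronic energy at ωB97M-V/def2-TZVP//B3LYP-D3(BJ)/def2-SVP in the gas phase, unless something else is named, and a barrier is counted from the reactant at its lowest located minimum. With that settled, the calculation gives a barrier in electronic energy above the reactant at its lowest located minimum at ωB97M-V/def2-TZVP//B3LYP-D3(BJ)/def2-SVP in the gas phase that comes to 47.6 kcal/mol.

Is the lowest minimum the only place to start counting? There is also the minimum in which the path itself ends on the reactant side, and from there you get a barrier in electronic energy above the minimum at the reactant end of the path at ωB97M-V/def2-TZVP//B3LYP-D3(BJ)/def2-SVP in the gas phase that comes to 45.8 kcal/mol.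

What do other methods make of the same geometries? Here is the comparison: with the saddle point and the minima on both sides kept as optimised at B3LYP-D3(BJ)/def2-SVP, the barrier in electronic energy above the reactant at its lowest located minimum in the gas phase comes to 39.6 kcal/mol at B3LYP-D3(BJ)/def2-SVP, 43.1 kcal/mol at PBE0-D3(BJ)/def2-TZVP, 47.7 kcal/mol at ωB97X-D/6-311+G(d,p) and 47.6 kcal/mol at ωB97M-V/def2-TZVP. Set against the geometry's own method, going from B3LYP-D3(BJ)/def2-SVP to PBE0-D3(BJ)/def2-TZVP//B3LYP-D3(BJ)/def2-SVP, in electronic energy in the gas phase, raises the barrier, counted from the reactant at its lowest located minimum, by 3.5 kcal/mol. Likewise, going from B3LYP-D3(BJ)/def2-SVP to ωB97X-D/6-311+G(d,p)//B3LYP-D3(BJ)/def2-SVP, in electronic energy in the gas phase, raises the barrier, counted from the reactant at its lowest located minimum, by 8.1 kcal/mol.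

And the surroundings? Take acetonitrile to begin with: going from the gas phase to a conductor-like polarizable continuum model of acetonitrile at B3LYP-D3(BJ)/def2-SVP, in electronic energy, moves the barrier, counted from the reactant at its lowest located minimum, by 0.2 kcal/mol, which counts as about the same. With the other model of that solvent, going from the gas phase to the SMD (solvation model based on density) continuum model of acetonitrile at B3LYP-D3(BJ)/def2-SVP, in electronic energy, moves the barrier, counted from the reactant at its lowest located minimum, by 0.7 kcal/mol, which counts as about the same. Turning to toluene, going from the gas phase to a conductor-like polarizable continuum model of toluene at B3LYP-D3(BJ)/def2-SVP, in electronic energy, moves the barrier, counted from the reactant at its lowest located minimum, by 0.1 kcal/mol, which counts as about the same. Finally, going from the gas phase to the SMD (solvation model based on density) continuum model of toluene at B3LYP-D3(BJ)/def2-SVP, in electronic energy, raises the barrier, counted from the reactant at its lowest located minimum, by 1.2 kcal/mol.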